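In `Cl[C:8]([CH:2]=[CH2:7])=[CH2:9].N#C[C:3]#[C:6]C#N>>N#C[C:3]1=[C:6](C#N)[CH2:9][C:8](Cl)=[CH:2][CH2:7]1`, a chlorine atom sits on C8, next to the methylene end C9, and a cyano group sits on each alkyne carbon, C3 and C6. As drawn, from left to right, this step is a Diels-Alder reaction with an alkyne as the dienophile. The left side holds two molecules. The diene is an unbranched chain of four carbons with double bonds at C8-C9 and C7-C2, joined by the single bond C2-C8, and its ends C7 and C9 each carry two hydrogens. C2 carries one hydrogen, so the two ends of the diene differ: C9 is bonded directly to the chlorine-bearing carbon, C7 to the carbon with hydrogen. The alkyne is a chain of four carbons and two nitrogens with its triple bond at C3-C6 in the middle; its two ends are identical as drawn, so C3 and C6 are interchangeable. The right side holds one molecule with a ring of six carbon atoms. Two bonds form, C7-C3 and C9-C6, each from a methylene end to an alkyne carbon. C7-C2 drops to a single bond, and C8-C9 drops to a single bond. C2-C8 rises to a double bond. C3-C6, triple on the left, is a double bond on the right. C7 and C9 stand in the ring as methylene groups between these two double bonds. The class is one in which two molecules become one; each reaction energy is the difference between the separate, relaxed molecules of the two sides: what the product side has, less what the reactant side has; everything here is at B3LYP-D3(BJ)/def2-SVP in the gas phase, the geometries and harmonic frequencies too; each species counts as an ideal gas at 1 atm, 298.15 K. This step's reaction energy: -67.0 kcal/mol in electronic energy, -51.0 kcal/mol in free energy; the correction is +16.0 kcal/mol. The entropy term alone comes to +12.8 kcal/mol: the product is one molecule where two moved and turned freely, and that motion is now vibration; beside the entropy term stands +3.2 kcal/mol of zero-point energy and thermal enthalpy. Class aside, over 22,021 computed steps in which two molecules become one, none larger than 28 non-hydrogen atoms, the corrections have their median at +18.1 kcal/mol; +16.1 kcal/mol to +19.7 kcal/mol holds four in five; a step of an unknown class can go by this: add 18.1 kcal/mol to its electronic reaction energy, give or take 2.0 kcal/mol. The margin is too narrow for some kinds of joining, though, whose correction is only about 15 kcal/mol. Within the class, over 121 counted steps, the correction has its median at +16.6 kcal/mol; +15.6 kcal/mol to +19.0 kcal/mol holds four of five; the step told here stands inside that range. The reaction energy in free energy of a further step of this class is estimated by its electronic reaction energy plus 16.6 kcal/mol, the margin being 2.4 kcal/mol (how far that range reaches from its median); the two margins come from how far the corrections scatter; the error of the level itself is in neither. Worked on this step, the rule by the count of molecules gives -48.9 kcal/mol; computed: -51.0 kcal/mol; 2.1 kcal/mol apart, outside the count's margin of 2.0 kcal/mol. With the class known, -67.0 kcal/mol plus 16.6 kcal/mol comes to -50.4 kcal/mol, which leaves 0.6 kcal/mol to the computed -51.0 kcal/mol, inside the class's margin of 2.4 kcal/mol; of the two the class's rule lands nearer.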